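Which number is "the barrier" of this step, when one saddle point can be quoted in several ways?

Start with the ring of atoms in which the bonds change, and read it off the reaction as drawn: `C/[N+:5]([O-:8])=[CH:9]/C1CC1.c1coc([C:2]#[N:7])n1>>C[N:5]1[O:8][C:2](c2ncco2)=[N:7][C@H:9]1C1CC1`. As drawn, from left to right, this step is a 1,3-dipolar cycloaddition of a nitrone to a cyano group. At the transition state the reacting atoms C9, N5, O8, C2 and N7 form a ring of five atoms. Two bonds form: C9-N7 joins the nitrone carbon to the cyano nitrogen, and O8-C2 joins the nitrone oxygen to the cyano carbon. In the same step C9-N5 drops to a single bond. N7-C2 is drawn triple in the reactant and double in the product. The formal charges on N5 and O8 are gone from the product, which carries a new ring of five atoms.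

So three questions are open. How high is the saddle point? From which starting point is that height counted? What do other levels make of the same geometries?

We need a convention for the first answer: what follows is electronic energy at ωB97M-V/def2-TZVP on geometries from B3LYP-D3(BJ)/def2-SVP in the gas phase, with each barrier counted from the separated molecules, wherever nothing else is named. On that footing the step has a barrier of 9.8 kcal/mol above the separated molecules, in electronic energy at ωB97M-V/def2-TZVP//B3LYP-D3(BJ)/def2-SVP in the gas phase.

Now the starting point. The two partners can also meet in a complex, and that minimum at the reactant end of the path is a zero of its own. The same saddle point then has a barrier of 19.2 kcal/mol above the complex of the two partners, in electronic energy at ωB97M-V/def2-TZVP//B3LYP-D3(BJ)/def2-SVP in the gas phase. How far apart do the two zeros lie? Counted from the complex of the two partners the barrier in electronic energy at B3LYP-D3(BJ)/def2-SVP in the gas phase is 11.4 kcal/mol higher than counted from the separated molecules. One caution: in a basis of this size each partner borrows the other's basis functions once the two are close, which lowers the complex and the transition state by a few kcal/mol against the separated molecules (basis-set superposition).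

Next, keep the geometries and change only the level. With the saddle point and the minima on both sides kept as optimised at B3LYP-D3(BJ)/def2-SVP, the barrier in electronic energy above the separated molecules in the gas phase comes to 7.5 kcal/mol at B3LYP-D3(BJ)/def2-SVP, 6.7 kcal/mol at B3LYP-D3(BJ)/6-31G(d), 10.2 kcal/mol at M06-2X/6-311+G(d,p), 12.5 kcal/mol at ωB97X-D/6-311+G(d,p) and 9.8 kcal/mol at ωB97M-V/def2-TZVP.

Each of these can be held against the level of the geometries, one at a time. Take the first: with B3LYP-D3(BJ)/def2-SVP as the reference, B3LYP-D3(BJ)/6-31G(d)//B3LYP-D3(BJ)/def2-SVP moves the barrier, counted from the separated molecules, by no more than 0.8 kcal/mol, in electronic energy in the gas phase: the two values count as about the same. Next, with B3LYP-D3(BJ)/def2-SVP as the reference, M06-2X/6-311+G(d,p)//B3LYP-D3(BJ)/def2-SVP gives a barrier, counted from the separated molecules, that is 2.7 kcal/mol higher, in electronic energy in the gas phase. Finally, with B3LYP-D3(BJ)/def2-SVP as the reference, ωB97X-D/6-311+G(d,p)//B3LYP-D3(BJ)/def2-SVP gives a barrier, counted from the separated molecules, that is 5.0 kcal/mol higher, in electronic energy in the gas phase.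

Where does the step lead? The path ends at the ring `CN1OC(c2ncco2)=N[C@H]1C1CC1`. The step shows a -19.4 kcal/mol reaction energy between the minima at the two ends of the path, in electronic energy at ωB97M-V/def2-TZVP//B3LYP-D3(BJ)/def2-SVP in the gas phase. The calculation gives a -15.0 kcal/mol reaction energy between the minima at the two ends of the path, in electronic energy at B3LYP-D3(BJ)/def2-SVP in the gas phase.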